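Bonds to break and make in `C[C:6]1=[CH:9][C@@H:4](Cc2ccccc2)[O:3]1>>C[C:6](/[CH:9]=[CH:4]/Cc1ccccc1)=[O:3]`: O3-C4 breaks, and no pair of atoms that starts apart ends up joined. The reactant is a four-membered ring of one oxygen and three carbons. O3 links C6 on one side and the saturated C4 on the other, and the ring's double bond runs between C6 and C9. On the ring as drawn, C6 bears a methyl group and C9 a single hydrogen. C4 is the stereocentre and bears a hydrogen and a benzyl group, with the phenyl ring attached through a methylene carbon next to C4. Opening the ring at O3 leaves the chain O3, C6, C9, C4 with its bond orders redistributed: O3-C6 rises to a double bond, C6-C9 drops to a single bond, and C9-C4 rises to a double bond. The product is an open-chain methyl ketone: O3 is now the carbonyl oxygen on C6, and C9 and C4 are alkene carbons joined in the (E) form, with the stereocentre at C4 gone.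

For this reaction's class there is a card (a summary in numbers, counted over reactions of one class), made from 54 reactions that we computed ourselves; as drawn, each is a four-electron ring opening of a 2H-oxete; they all start from a 2H-oxete with a group at position 2, the saturated carbon, a 3-methyl or 4-methyl-2H-oxete with a group at position 2, a 2-methyl-2H-oxete with a group at position 3 or 4, or a 2H-oxete with a trifluoromethyl group at position 4 and a group at position 2; for each the path counted is the one that forms the new stereogenic double bond in the (E) form. The level is ωB97M-V/def2-TZVP//B3LYP-D3(BJ)/def2-SVP in the gas phase, the energies are electronic, and a barrier counts from the minimum at the reactant end of the path. With 21.2 kcal/mol as their median, eight of ten of the card's barriers fall between 15.2 kcal/mol and 27.5 kcal/mol. With each member left out in turn, the median of the others misses its barrier by 3.9 kcal/mol on the mean and comes within two kcal/mol for 31% of them. Estimated from the other members alone, this reaction's barrier is 21.1 kcal/mol. Computed, this reaction's barrier comes to 27.9 kcal/mol. The range of eight in ten of the card's barriers has this one over its upper end. Estimate and calculation lie 6.8 kcal/mol apart, the estimate too low; on the mean the card errs by 3.9 kcal/mol, so this miss is the larger. At the saddle point, for O3-C4 the card's middle eight tenths run from 1.96 Å to 2.01 Å, the card's estimate is 1.98 Å, the calculated length 2.00 Å.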